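In `F[C:7]([CH:9]=[C:3]=[O:4])=[O:5].[CH:6]#[CH:8]>>F[c:7]1[cH:9][c:3](=[O:4])[cH:8][cH:6][o:5]1`, two bonds have to be made, O5-C6 and C3-C8, and no pair of atoms joined on the left is parted on the right. As drawn, from left to right, this step is a [4+2] cycloaddition of an alpha-oxoketene with an alkyne to a 4H-pyran-4-one. The alpha-oxoketene `[O:4]=[C:3]=[CH:9][C:7](=[O:5])F` has a ketene unit in which C3, its central carbon, is doubly bonded to both O4 and C9 and carries no hydrogen. C9 carries one hydrogen and is joined to C7, which holds O5 by a double bond and also bears fluorine. The alkyne `[CH:6]#[CH:8]` is ethyne, with one hydrogen each on C6 and C8. The product `[O:4]=[c:3]1[cH:8][cH:6][o:5][c:7](F)[cH:9]1` has a six-membered ring of O5, C7, C9, C3, C8 and C6. In this ring, O5-C7 drops to a single bond, C9-C3 drops to a single bond, and C7-C9 rises to a double bond. The triple bond C6-C8 is drawn there as a double bond. Reaction energies are differences between the separate, relaxed molecules of the two sides; all energies are electronic energies in the gas phase; only the level of the energy changes: the geometries are those of B3LYP-D3(BJ)/def2-SVP. For this step the calculation gives a reaction energy of -50.1 kcal/mol at B3LYP-D3(BJ)/def2-SVP and of -43.9 kcal/mol at ωB97M-V/def2-TZVP; the shift is +6.2 kcal/mol. In this class, with 277 steps counted, the median shift is +6.0 kcal/mol and eight of ten fall between +4.5 kcal/mol and +7.2 kcal/mol; among those counted, this step lies inside that span. With a further step of this class in hand, add 6.0 kcal/mol to the value at B3LYP-D3(BJ)/def2-SVP, and the result estimates its reaction energy at ωB97M-V/def2-TZVP, give or take 1.5 kcal/mol, as far as that span reaches from the median; the margin is on the shift between the two levels alone, not on how accurate either level is. This step by the rule: -50.1 kcal/mol plus 6.0 kcal/mol comes to -44.1 kcal/mol; the value computed at ωB97M-V/def2-TZVP is -43.9 kcal/mol, 0.2 kcal/mol away, inside the margin.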